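`[CH:7](/C(=O)c1ccccc1)=[CH:9]/c1cnn(C)c(=O)c1Cl.C([S-:6])CO`

How far does the sulfur S6 stand from the carbon C9 at the transition state of this step? The step is drawn as `[CH:7](/C(=O)c1ccccc1)=[CH:9]/c1cnn(C)c(=O)c1Cl.C([S-:6])CO>>c1(Cl)c(=O)n(C)ncc1[C@@H:9](/[CH:7]=C(/[O-])c1ccccc1)[S:6]CCO`. The reaction is a conjugate addition of a thiolate to an unsaturated carbonyl compound. In the substrate, C9 and C7 are joined by a double bond. C9 carries one hydrogen and is bonded to a carbon of a six-membered ring with two adjacent nitrogens, one of them bearing a methyl group. One neighbouring ring carbon bears chlorine, and the other bears a hydrogen. The chlorine-bearing carbon is bonded to the ring carbonyl carbon. C7 carries one hydrogen and a benzoyl group. The hydroxyethanethiolate has its formal negative charge on S6, with a hydroxyl group at the other end of a two-carbon chain. In the product, C9 bears S6, the formal negative charge stands on the oxygen of the benzoyl group, and C7 is double-bonded to the carbon holding that oxygen and the phenyl ring. C9-S6 forms, and C9-C7 falls to a single bond, as does the carbon-oxygen double bond of the benzoyl group. How far has the new bond come at the saddle point, how much double-bond character remains in C9-C7, and which partner gives up charge? A word on terms: the charges and the Wiberg bond orders were taken from GFN2-xTB. The transition state has C9-S6 at 2.31 Å at the saddle point, with a C9-S6 bond order of 0.43. Another changing bond shows a C9-C7 bond order of 1.42. Set beside these stands C9-S6 at 1.94 Å at the product end of the path. As for the partners, the hydroxyethanethiolate has given up electron density at the transition state, and the substrate has taken up electron density at the saddle point. How high does the barrier lie, and where does the step finish? Behind the structures and energies stands OrbMol v2 (a neural network potential). The potential stands in for ωB97M-V/def2-TZVPD. A small network taught on similar steps at the potential's target DFT level corrected both geometries and energies. One convention covers the energies: the measure is gas-phase electronic energy, from the complex of the two partners. The calculation yields an activation barrier of 1.2 kcal/mol. For the step as a whole, the computed result is a reaction energy of -0.5 kcal/mol between the path's two minima. One arrangement and conformer of the partners was followed, and a lower one may exist. The drawing leaves out a hydrogen bond from a hydroxyl hydrogen to S6, present at all three points. In one direction, forward or back, the barrier lies near the method's error. The saddle point lies below the separated partners.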